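How high is the barrier of the step `Fc1c(F)c(F)c([N:6]=[N+:5]=[N-:7])c(F)c1F.C[C:4]1=[CH:9]C1>>C[C@:4]12C[C@H:9]1[N:7]=[N:5][N:6]2c1c(F)c(F)c(F)c(F)c1F`, and how far does that number differ from level to level?

N6 carries the pentafluorophenyl group, N5 stands in the middle of the chain of three nitrogens, and N7 is its free end. In the three-membered carbon ring of the partner, C4 carries the methyl group, C9 carries one hydrogen, and the third ring atom is a methylene carbon. C4 and C9 are joined by the double bond. Two bonds form, N6-C4 and N7-C9. C4-C9 drops to a single bond, and N6-N5 drops to a single bond. As drawn, from left to right, this step is a 1,3-dipolar cycloaddition of an azide to an alkene.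

The saddle point and the minima on both sides were optimised at B3LYP-D3(BJ)/def2-SVP, in the gas phase. At the saddle point the reacting atoms form a ring of five atoms. Every other level is a single point on those structures. Unless something else is named, barriers are counted from the separated molecules and given in electronic energy, in the gas phase, at B3LYP-D3(BJ)/def2-SVP. How high is the saddle point, and what separates the two sides of the step? The calculation arrives at a barrier that comes to 6.9 kcal/mol above the separated molecules, in electronic energy at B3LYP-D3(BJ)/def2-SVP in the gas phase. For the whole step it has a -52.3 kcal/mol reaction energy between the separate, relaxed molecules of the two sides, in electronic energy at B3LYP-D3(BJ)/def2-SVP in the gas phase.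

What comes out when the basis set stays and the dispersion term is left off? This single point yields a barrier that comes to 13.9 kcal/mol above the separated molecules, in electronic energy at B3LYP/def2-SVP//B3LYP-D3(BJ)/def2-SVP in the gas phase. Beside it stands a -44.4 kcal/mol reaction energy between the separate, relaxed molecules of the two sides, in electronic energy at B3LYP/def2-SVP//B3LYP-D3(BJ)/def2-SVP in the gas phase. Set against B3LYP-D3(BJ)/def2-SVP, B3LYP/def2-SVP//B3LYP-D3(BJ)/def2-SVP raises the barrier, counted from the separated molecules, by 7.0 kcal/mol; both barriers are in electronic energy in the gas phase.

What comes out when only the basis set is another one? The structures now give a barrier that comes to 5.4 kcal/mol above the separated molecules, in electronic energy at B3LYP-D3(BJ)/6-31G(d)//B3LYP-D3(BJ)/def2-SVP in the gas phase. For the whole step there is a -53.9 kcal/mol reaction energy between the separate, relaxed molecules of the two sides, in electronic energy at B3LYP-D3(BJ)/6-31G(d)//B3LYP-D3(BJ)/def2-SVP in the gas phase. Set against B3LYP-D3(BJ)/def2-SVP, B3LYP-D3(BJ)/6-31G(d)//B3LYP-D3(BJ)/def2-SVP lowers the barrier, counted from the separated molecules, by 1.5 kcal/mol; both barriers are in electronic energy in the gas phase.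

Now another functional on the original basis set. Here the saddle point has a barrier that comes to 7.4 kcal/mol above the separated molecules, in electronic energy at PBE0-D3(BJ)/def2-SVP//B3LYP-D3(BJ)/def2-SVP in the gas phase. The two sides stand at a -60.1 kcal/mol reaction energy between the separate, relaxed molecules of the two sides, in electronic energy at PBE0-D3(BJ)/def2-SVP//B3LYP-D3(BJ)/def2-SVP in the gas phase. Set against B3LYP-D3(BJ)/def2-SVP, PBE0-D3(BJ)/def2-SVP//B3LYP-D3(BJ)/def2-SVP moves the barrier, counted from the separated molecules, by 0.5 kcal/mol: the two values count as about the same; both barriers are in electronic energy in the gas phase.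

Two levels remain, each with its own functional and its own basis set. The next single point returns a barrier that comes to 11.8 kcal/mol above the separated molecules, in electronic energy at ωB97X-D/6-311+G(d,p)//B3LYP-D3(BJ)/def2-SVP in the gas phase. With it goes a -56.4 kcal/mol reaction energy between the separate, relaxed molecules of the two sides, in electronic energy at ωB97X-D/6-311+G(d,p)//B3LYP-D3(BJ)/def2-SVP in the gas phase. Set against B3LYP-D3(BJ)/def2-SVP, ωB97X-D/6-311+G(d,p)//B3LYP-D3(BJ)/def2-SVP raises the barrier, counted from the separated molecules, by 4.9 kcal/mol; both barriers are in electronic energy in the gas phase.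

The remaining single point yields a barrier that comes to 12.8 kcal/mol above the separated molecules, in electronic energy at ωB97M-V/def2-TZVP//B3LYP-D3(BJ)/def2-SVP in the gas phase. Its counterpart for the whole step is a -55.7 kcal/mol reaction energy between the separate, relaxed molecules of the two sides, in electronic energy at ωB97M-V/def2-TZVP//B3LYP-D3(BJ)/def2-SVP in the gas phase. Set against B3LYP-D3(BJ)/def2-SVP, ωB97M-V/def2-TZVP//B3LYP-D3(BJ)/def2-SVP raises the barrier, counted from the separated molecules, by 5.9 kcal/mol; both barriers are in electronic energy in the gas phase.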